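`C[C@@H:9]1[C:6](=O)[CH:3]=[C:5]1c1cccnc1>>C/[CH:9]=[C:5](\c1cccnc1)[CH:3]=[C:6]=O`

`C[C@@H:9]1[C:6](=O)[CH:3]=[C:5]1c1ccccc1F>>C/[CH:9]=[C:5](\c1ccccc1F)[CH:3]=[C:6]=O`

Taken from left to right as drawn, the one reaction is an electrocyclic ring opening of a cyclobutenone to a vinylketene and so is the other.

The single change between the two structures is the group on C5: a 3-pyridyl ring in the 3-pyridyl member, a 2-fluorophenyl ring in the 2-fluorophenyl member. On the left-hand side of each reaction stands a four-membered ring of C9, C6, C3 and C5, with a carbonyl group at C6, a methyl group on C9 and a double bond between C3 and C5. On the right-hand side stands an open chain running from C9 through C5 and C3 to C6. The bond changes are the same in both members. The C6-C9 bond breaks, which opens the ring. C5-C9 rises to a double bond, C3-C5 drops to a single bond, and C6-C3 rises to a double bond, so C6 ends up doubly bonded to both C3 and oxygen. The changed group stands on C5 on both sides, and so on an atom whose bonds change. C5 is bonded to C9, an end of the broken bond. The fluorine stands further off, on the ring carbon adjacent to the one bonded to C5; the pyridine nitrogen is one ring carbon further from that attachment carbon.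

Right-hand side less left-hand side, taken between the reactant and the product, each at its lowest located minimum: that is either member's reaction energy; the structures of reactants and products were optimised once, at B3LYP-D3(BJ)/def2-SVP, and their harmonic frequencies come from that level too; reaction energies are ranked with their signs, the more negative being the lower, and not ranked at 1.0 kcal/mol or less apart; the level B3LYP-D3(BJ)/def2-SVP and the gas phase are common to the four reaction energies; in the free energies the temperature is 298.15 K and each molecule is an ideal gas at 1 atm.

The reaction energies in electronic energy are 0.2 kcal/mol (the 3-pyridyl member) and 1.6 kcal/mol (the 2-fluorophenyl member), so that the 3-pyridyl member lies 1.4 kcal/mol lower.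

The 3-pyridyl member has a reaction energy of -1.6 kcal/mol in free energy, the 2-fluorophenyl member one of -0.6 kcal/mol, 1.0 kcal/mol from each other: no lower member is named.

The 2-fluorophenyl member's reaction energy less the 3-pyridyl member's equals the energy of an exchange on paper, in which the 2-fluorophenyl member's reaction runs forwards and the 3-pyridyl member's backwards.

As the kind of energy changes, the 3-pyridyl member's reaction energy shifts by -1.8 kcal/mol, the 2-fluorophenyl member's by -2.2 kcal/mol; the difference reads +1.4 kcal/mol in electronic energy and +1.0 kcal/mol in free energy and so changes by 0.4 kcal/mol.

In this class, where 275 pairs of 256 reactions are counted, signs aside, the median is 2.0 kcal/mol for a reaction energy's shift and 0.5 kcal/mol for a difference's change, and 1.0 kcal/mol bounds the change in eight pairs out of ten; 198 pairs can be ranked in electronic energy, and in free energy the ranking is unchanged in 188, reversed in none and lost, as too close, in 10; this pair was itself counted.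

In the case of one more pair from this class, no correction is applied: the difference in electronic energy is taken over in free energy, and eight times out of ten that misses by 1.0 kcal/mol or less; in 188 of the 198 ranked pairs the lower member stays the same; the 0.5 kcal/mol of a difference compares with 2.0 kcal/mol for a reaction energy on its own: at least double; whether the harmonic treatment is right in itself, these counts do not say.

Carried over unchanged, this pair's difference would be off by 0.4 kcal/mol, within the 1.0 kcal/mol allowed; in electronic energy the lower reaction energy belongs to the 3-pyridyl member; in free energy the call is too close.

How often such an estimate holds was counted on some computed cases of the class; for further cases it may hold less often.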